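We start with the drawing and nothing else on the board: `C/[N:3]=[CH:4]/[O:5][c:7]1ccc(-c2cccc(Cl)c2)cn1>>C[N:3]([CH:4]=[O:5])[c:7]1ccc(-c2cccc(Cl)c2)cn1`. The forecaster thought of C7 sliding across the short span from O5 to N3.

Let us read the drawing slowly. On the left, O5 joins C4 to C7, and C7 is a carbon of the pyridine ring, right beside the ring nitrogen. N3 carries a methyl group and is doubly bonded to C4. On the right, N3 has three partners: the methyl group, C4 and C7. C7-N3 forms and C7-O5 breaks, while C4-N3 drops to a single bond and O5-C4 rises to a double bond. The chlorophenyl ring is attached to the pyridine ring on both sides of the arrow. The step drawn here, read from left to right, is a Chapman rearrangement.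

Now the reasoning from the structures. The forecaster reasoned that a C7 beside the ring nitrogen would be markedly electron-poor. It reasoned that C7 could therefore accept the lone pair of N3, and that this should pull the barrier down. The forecaster judged that the chlorophenyl ring would give a small further help. The forecaster argued that the angle at C4 would have to close from a wide value, and that this would work against the activation. From these effects the forecaster inferred a height for the barrier.

For the saddle point, the forecaster reasoned that the migrating carbon could not detach until the new bond took hold. It concluded that both bonds would have to change in concert, with the transition state central. It expected C7-N3 to be somewhat longer than C7-O5 there, and it guessed a length for each.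

Now we turn to the calculation, one item at a time, and the height of the climb comes first. Energies are given in enthalpy at ωB97M-V/def2-TZVP//B3LYP-D3(BJ)/def2-SVP in the gas phase and a barrier is counted from the minimum at the reactant end of the path, unless something else is named. With the saddle point and the minima on both sides kept as optimised at B3LYP-D3(BJ)/def2-SVP, the barrier in enthalpy above the minimum at the reactant end of the path in the gas phase comes to 36.9 kcal/mol at B3LYP-D3(BJ)/def2-SVP, 38.0 kcal/mol at B3LYP/6-31G(d), 37.5 kcal/mol at B3LYP-D3(BJ)/6-31G(d), 35.3 kcal/mol at PBE0-D3(BJ)/def2-SVP and 38.3 kcal/mol at ωB97M-V/def2-TZVP. The blind forecast of 32.0 kcal/mol for the barrier in enthalpy above the minimum at the reactant end of the path at ωB97M-V/def2-TZVP//B3LYP-D3(BJ)/def2-SVP in the gas phase lies 6.3 kcal/mol under the calculated value. The step as a whole comes with a reaction energy that comes to -20.2 kcal/mol in enthalpy between the minima at the two ends of the path at ωB97M-V/def2-TZVP//B3LYP-D3(BJ)/def2-SVP in the gas phase.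

Next we swap the medium around the molecule. At B3LYP-D3(BJ)/def2-SVP, in electronic energy, the SMD (solvation model based on density) continuum model of toluene in place of the gas phase lowers the barrier, counted from the reactant at its lowest located minimum, by 1.9 kcal/mol. At B3LYP-D3(BJ)/def2-SVP, in electronic energy, the SMD (solvation model based on density) continuum model of acetonitrile in place of the gas phase lowers the barrier, counted from the reactant at its lowest located minimum, by 3.2 kcal/mol.

Back to the geometry, and we take the breaking bond to begin with. The drawing on the left has C7-O5 at 1.38 Å at the reactant end of the path. The saddle point has C7-O5 at 1.70 Å at the transition state. The forecast of 1.90 Å for C7-O5 is 0.20 Å longer than the calculated value. The new bond ends as C7-N3 at 1.41 Å at the product end of the path. On the way there, the saddle point holds C7-N3 at 1.83 Å at the transition state. The forecast of 2.05 Å for C7-N3 is 0.22 Å longer than the calculated value.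

Two further columns go on the board, and we fix their meaning: charges are IAO charges and bond orders are Wiberg bond orders in the IAO basis, at B3LYP-D3(BJ)/def2-SVP. Three atoms deserve a look, and the calculation has C7 with a charge of 0.32 e at the reactant end of the path, O5 with a charge of -0.32 e and N3 with a charge of -0.31 e. The same three atoms then carry C7 with a charge of 0.35 e at the transition state, O5 with a charge of -0.38 e and N3 with a charge of -0.22 e.

For the bond orders we write down C7-N3 with a bond order of 0.49 and C7-O5 with a bond order of 0.55. Beside them stand O5-C4 with a bond order of 1.30 and C4-N3 with a bond order of 1.60.

How far along the path has the saddle point come? C7-N3 has covered 46% of the way to its product bond order, and C7-O5 has covered 43% of the way to its product bond order. On average the two forming and breaking bonds stand at 45% of their change in bond order. Along the path C7-N3 and C7-O5 change together, and along the path the bonds change in one stage. The blind forecast that the transition state would be central holds: the saddle point is central.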